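Let us put the two structures side by side on the board: `C[C:1](C)=[CH:4]/[N:9]=[C:7](\C)N` on the left, `C[C:1]1(C)[CH:4]=[N:9][C:7]1(C)N` on the right. We begin with what sits on the reacting atoms. C1 carries two methyl groups and is drawn with a double bond to C4. C4 bears one hydrogen and is singly bonded to N9. N9 has nothing on it beyond its two neighbours in the chain, and it is doubly bonded to C7. C7 holds a methyl group and an amino group. So the reacting part is a chain of four atoms, C1, C4, N9, C7, with two double bonds and a single bond between them, and both carbon ends of that chain have two groups apiece besides the chain itself.

Now the product. C7 is joined to C1, so a ring of four atoms closes. C7-C1 forms, and it is the only new bond in the drawing. Inside the ring the double bonds change places. C1-C4 drops to a single bond. C4-N9 rises to a double bond. C7-N9 drops to a single bond. In the product both C1 and C7 are carbons with four single bonds, next to each other in the ring, and the amino group stays on C7 throughout.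

What do we want to know? How high is the climb from the open chain to the ring? Where along the way does the transition state lie? And how long is C7-C1, and how much of a bond is it, at the points we stop at?

We need two conventions on the board. For the energies, the level is B3LYP-D3(BJ)/def2-SVP in the gas phase and the energies are given in electronic energy, unless something else is named; a barrier is counted from the minimum at the reactant end of the path. For the bonds, the bond orders are of Wiberg's kind, in the IAO basis.

Then we walk from the reactant end. Our eyes stay on the two carbon ends of the chain, C1 with its two methyl groups and C7 with its methyl and amino groups, and on the gap between them. At our opening stop the calculation gives the following state of the molecule: 27% into the stretch of the path in which the bonds change, the electronic energy at B3LYP-D3(BJ)/def2-SVP in the gas phase stands at 41.1 kcal/mol above the minimum at the reactant end of the path; C7-C1 is 2.31 Å long (bond order 0.24).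

Next we ask for the top. Where does it lie on this stretch? According to the calculation, the transition state comes at 46% of the stretch of the path in which the bonds change. How high is it? For the ring closure the calculation gives a 44.4 kcal/mol barrier in electronic energy above the minimum at the reactant end of the path at B3LYP-D3(BJ)/def2-SVP in the gas phase. With the energy taken again on the same geometries, it gives a 43.3 kcal/mol barrier in electronic energy above the minimum at the reactant end of the path at ωB97M-V/def2-TZVP//B3LYP-D3(BJ)/def2-SVP in the gas phase.

Beyond the top, the thing to look at is once more the pair C1 and C7, now as neighbours in a ring of four. How long is the bond between them at the close of the stretch, and where does the energy stand there? In the calculation, 99% into the stretch of the path in which the bonds change, the electronic energy at B3LYP-D3(BJ)/def2-SVP in the gas phase stands at 27.1 kcal/mol above the minimum at the reactant end of the path; C7-C1 is 1.68 Å long (bond order 0.86).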